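In the reaction `CC/[CH:3]=[CH:2]/[C+](OC)[CH:8]=[CH2:7]>>CC[C@H:3]1[CH2:7][CH+:8]C(OC)=[CH:2]1`, one bond has to be made, C7-C3, and none has to be broken as drawn. On the drawn structures, C7-C8 drops to a single bond, and C2-C3 drops to a single bond. The reactant `[CH2:7]=[CH:8][C+](/[CH:2]=[CH:3]/CC)OC` carries its formal positive charge on the carbon that bears the methoxy group. That carbon is bonded to C2 and to C8, and each of these is the inner end of a carbon-carbon double bond. C7 is the methylene end of one double bond; C3, which bears the ethyl group, is the outer end of the other. The new bond joins the two outer ends of this chain of five carbons. The product `CC[C@@H:3]1[CH:2]=C(OC)[CH+:8][CH2:7]1` has a five-membered ring. Its formal positive charge stands on C8, and a double bond joins C2 to the carbon with the methoxy group. C3 is now a ring carbon bonded to C2, to C7 and to the ethyl group.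

As drawn, from left to right, this step is a 4 pi electrocyclic ring closure of a pentadienyl cation.

With the structures in hand, the open matters concern the path itself. Throughout, by bond order is meant the Wiberg bond order in the IAO basis. Unless something else is named, an energy here is an electronic energy at B3LYP-D3(BJ)/def2-SVP in the gas phase, and a barrier is counted from the minimum at the reactant end of the path. Along the path the bonds change in one stage.

C7 and C3 are the carbons to watch, the two outer ends that the new bond joins, and the length and bond order of C7-C3 are the measures to read along the path. In the calculation, at 5% of the stretch of the path in which the bonds change the electronic energy at B3LYP-D3(BJ)/def2-SVP in the gas phase is 10.8 kcal/mol above the minimum at the reactant end of the path, with C7-C3 at 2.64 Å (bond order 0.08).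

Where along the path does the transition state lie? The transition state lies at 60% of the stretch of the path in which the bonds change. C7-C3 stays the bond to look at there. On the computed path, at 60% of the stretch of the path in which the bonds change the electronic energy at B3LYP-D3(BJ)/def2-SVP in the gas phase is 21.6 kcal/mol above the minimum at the reactant end of the path, with C7-C3 at 2.02 Å (bond order 0.48).

How high is the barrier? The calculation gives a barrier of 21.6 kcal/mol in electronic energy above the minimum at the reactant end of the path at B3LYP-D3(BJ)/def2-SVP in the gas phase. Beside that value stands a barrier of 20.5 kcal/mol in electronic energy above the minimum at the reactant end of the path at ωB97M-V/def2-TZVP//B3LYP-D3(BJ)/def2-SVP in the gas phase.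

How far has the bond change come at the transition state? Judged by how far the bond change has come at the transition state, 47% (under 40% early, over 60% late), the transition state is central; the per cent of the stretch says where it lies on the way, which is another measure. And where on the stretch is C7-C3 half changed? C7-C3 is half changed at 62% of the stretch of the path in which the bonds change.

At 60% of the stretch of the path in which the bonds change the path is not yet at its end: the energy there lies 16.3 kcal/mol above the minimum at the product end of the path. The step as a whole carries a reaction energy in electronic energy between the minima at the two ends of the path at B3LYP-D3(BJ)/def2-SVP in the gas phase that comes to 5.3 kcal/mol.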